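Question: for the rearrangement `O[CH2:1][C:9]#[N:7]>>O[CH2:1][N+:7]#[C-:9]`, how high is the barrier, and how does that number depend on the level at which it is evaluated?

Answer. Two bonds change in this step. C1-N7 forms and C1-C9 breaks. In the reactant `O[CH2:1][C:9]#[N:7]` the methylene carbon C1 carries a hydroxyl group and is joined to C9, the carbon end of the cyano group. In the product `O[CH2:1][N+:7]#[C-:9]` the same C1, still bearing its hydroxyl group, is joined to N7, and C9 has become the terminal atom. As drawn, N7 then carries a formal positive charge and C9 a formal negative one. The triple bond between C9 and N7 is drawn triple on both sides, and the hydroxyl group is untouched. The step is thus a migration of C1 from one end of the two-atom unit to the other.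

The saddle point and the minima on both sides of it were optimised at B3LYP-D3(BJ)/def2-SVP in the gas phase; every other level named below is a single point on those structures. Before any value is quoted, the convention: energies are given in electronic energy at B3LYP-D3(BJ)/def2-SVP in the gas phase, unless something else is named, and a barrier is counted from the minimum at the reactant end of the path.

What is open is this. What does the dispersion term do to the barrier? What does each of the two levels with the triple-zeta basis do to it? And where does the barrier itself stand at each level?

The shifts come before the barriers. On the dispersion term, at B3LYP-D3(BJ)/def2-SVP, in electronic energy, the D3(BJ) dispersion term moves the barrier, counted from the minimum at the reactant end of the path, by 0.3 kcal/mol, which counts as about the same. Next in the order of levels, set against B3LYP-D3(BJ)/def2-SVP, M06-2X/def2-TZVP//B3LYP-D3(BJ)/def2-SVP lowers the barrier, counted from the minimum at the reactant end of the path, by 2.9 kcal/mol, both in electronic energy in the gas phase. For the remaining level, set against B3LYP-D3(BJ)/def2-SVP, ωB97M-V/def2-TZVP//B3LYP-D3(BJ)/def2-SVP lowers the barrier, counted from the minimum at the reactant end of the path, by 3.9 kcal/mol, both in electronic energy in the gas phase.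

Now the barriers themselves, in the same order. At the geometry's own level the migration of C1 has a barrier in electronic energy above the minimum at the reactant end of the path at B3LYP-D3(BJ)/def2-SVP in the gas phase that comes to 55.4 kcal/mol. With the dispersion term left out, the calculation finds a barrier in electronic energy above the minimum at the reactant end of the path at B3LYP/def2-SVP//B3LYP-D3(BJ)/def2-SVP in the gas phase that comes to 55.7 kcal/mol. The single points that come next yield a barrier in electronic energy above the minimum at the reactant end of the path at M06-2X/def2-TZVP//B3LYP-D3(BJ)/def2-SVP in the gas phase that comes to 52.5 kcal/mol. The final set of single points puts the saddle point at a barrier in electronic energy above the minimum at the reactant end of the path at ωB97M-V/def2-TZVP//B3LYP-D3(BJ)/def2-SVP in the gas phase that comes to 51.5 kcal/mol.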